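`Fc1ccc([C:2]#[N+:8][O-:1])cc1.C[C:3](C(F)(F)F)=[CH2:6]`

Five atoms, O1, N8, C2, C6 and C3, form the ring of reacting atoms at the saddle point of the cycloaddition `Fc1ccc([C:2]#[N+:8][O-:1])cc1.C[C:3](C(F)(F)F)=[CH2:6]>>C[C@@:3]1(C(F)(F)F)[O:1][N:8]=[C:2](c2ccc(F)cc2)[CH2:6]1`. In `[O-:1][N+:8]#[C:2]c1ccc(F)cc1`, C2 carries a fluorophenyl group and is triple-bonded to N8, which bears a formal positive charge, while O1 bears a formal negative charge. In `[CH2:6]=[C:3](C)C(F)(F)F`, C3 carries a methyl group and the trifluoromethyl group and is double-bonded to the methylene end C6. Two bonds form, C2-C6 and O1-C3. C2-N8 drops to a double bond, and C6-C3 drops to a single bond. The product is `C[C@]1(C(F)(F)F)CC(c2ccc(F)cc2)=NO1`. The saddle point and the minima on both sides were optimised at B3LYP-D3(BJ)/def2-SVP, and each further level is a single point on those geometries. How high is the barrier to this ring closure? How far does that number differ from level to level, and how far does the reaction energy?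

Barriers are counted from the separated molecules; unless something else is named they are given in electronic energy, in the gas phase, at B3LYP-D3(BJ)/def2-SVP. Take first the level that shares its basis set with the geometry's own level. Going from B3LYP-D3(BJ)/def2-SVP to ωB97X-D/def2-SVP//B3LYP-D3(BJ)/def2-SVP, in electronic energy in the gas phase, raises the barrier, counted from the separated molecules, by 3.8 kcal/mol. The next level differs from that one in its basis set alone. Going from B3LYP-D3(BJ)/def2-SVP to ωB97X-D/6-311+G(d,p)//B3LYP-D3(BJ)/def2-SVP, in electronic energy in the gas phase, raises the barrier, counted from the separated molecules, by 5.5 kcal/mol. Two levels remain, each with a functional and a basis set of its own. Going from B3LYP-D3(BJ)/def2-SVP to ωB97M-V/def2-TZVP//B3LYP-D3(BJ)/def2-SVP, in electronic energy in the gas phase, raises the barrier, counted from the separated molecules, by 4.8 kcal/mol. Finally, going from B3LYP-D3(BJ)/def2-SVP to M06-2X/6-31G(d)//B3LYP-D3(BJ)/def2-SVP, in electronic energy in the gas phase, raises the barrier, counted from the separated molecules, by 3.2 kcal/mol.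

Now the barriers themselves, in the same order of levels. The saddle point as optimised carries a barrier in electronic energy above the separated molecules at B3LYP-D3(BJ)/def2-SVP in the gas phase that comes to 7.9 kcal/mol. A single point on it yields a barrier in electronic energy above the separated molecules at ωB97X-D/def2-SVP//B3LYP-D3(BJ)/def2-SVP in the gas phase that comes to 11.7 kcal/mol. Next comes a barrier in electronic energy above the separated molecules at ωB97X-D/6-311+G(d,p)//B3LYP-D3(BJ)/def2-SVP in the gas phase that comes to 13.5 kcal/mol. Then comes a barrier in electronic energy above the separated molecules at ωB97M-V/def2-TZVP//B3LYP-D3(BJ)/def2-SVP in the gas phase that comes to 12.7 kcal/mol. Last stands a barrier in electronic energy above the separated molecules at M06-2X/6-31G(d)//B3LYP-D3(BJ)/def2-SVP in the gas phase that comes to 11.2 kcal/mol.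

How much energy separates the two sides of the reaction? The geometry's own level gives a reaction energy in electronic energy between the separate, relaxed molecules of the two sides at B3LYP-D3(BJ)/def2-SVP in the gas phase that comes to -45.5 kcal/mol. Next comes a reaction energy in electronic energy between the separate, relaxed molecules of the two sides at ωB97X-D/def2-SVP//B3LYP-D3(BJ)/def2-SVP in the gas phase that comes to -52.0 kcal/mol. Then comes a reaction energy in electronic energy between the separate, relaxed molecules of the two sides at ωB97X-D/6-311+G(d,p)//B3LYP-D3(BJ)/def2-SVP in the gas phase that comes to -48.7 kcal/mol. After it stands a reaction energy in electronic energy between the separate, relaxed molecules of the two sides at ωB97M-V/def2-TZVP//B3LYP-D3(BJ)/def2-SVP in the gas phase that comes to -52.0 kcal/mol. Last stands a reaction energy in electronic energy between the separate, relaxed molecules of the two sides at M06-2X/6-31G(d)//B3LYP-D3(BJ)/def2-SVP in the gas phase that comes to -55.8 kcal/mol.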